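A: Start at the reactant end, with every bond still as drawn. The molecule is `N[O:9][C:7](=O)[C@H:4](O)[CH:8]=O`. C4 is the carbon that bears the hydroxyl group. It is joined on one side to the ester carbonyl carbon C7 and on the other to the aldehyde carbon C8. O9 is the ester oxygen on C7, and it also carries the amino group.

B: And at the other end?

A: Two molecules, `O=[C:7]=[CH:4]O` and `N[O:9][CH:8]=O`. The whole change is `N[O:9][C:7](=O)[C@H:4](O)[CH:8]=O>>O=[C:7]=[CH:4]O.N[O:9][CH:8]=O`.

B: Then let me read off the bonds. C8 leaves C4, so C4-C8 breaks. O9 leaves C7, so C7-O9 breaks. O9 ends up on the aldehyde carbon, so C8-O9 forms.

A: Yes. In effect the formyl group moves from carbon to oxygen, and the remaining fragment keeps C4 and C7. The drawn structures show C4-C7 as a single bond in the reactant, and it rises to a double bond in the product.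

B: The reacting atoms are C4, C7, O9 and C8. Linked as they are, they close a ring of four atoms at the transition state. What is open, then? I see three questions. Do the bonds change in one stage or in several? Where on the path does the transition state lie? How high is it?

A: Two conventions before any number. On the bonds, by bond order is meant the Wiberg bond order in the IAO basis, by charge the IAO charge. On the energies, what follows is electronic energy at B3LYP-D3(BJ)/def2-SVP in the gas phase wherever nothing else is named, with each barrier counted from the minimum at the reactant end of the path.

B: Agreed. Take the question of stages.

A: In the calculation, along the path the bonds change in one stage.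

B: Then pick a point on the way up and look at the four-membered arrangement there. How close has O9 come to C8, and what do the two bonds that are to break look like?

A: 24% into the stretch of the path in which the bonds change, the electronic energy at B3LYP-D3(BJ)/def2-SVP in the gas phase stands at 47.2 kcal/mol above the minimum at the reactant end of the path; C8-O9 is 2.04 Å long (bond order 0.16), C4-C8 is 1.82 Å long (0.71), C7-O9 is 1.46 Å long (0.85).

B: Next, the top. Where is it?

A: On the same scale, the transition state comes at 54% of the stretch of the path in which the bonds change. In addition, judged by how far the bond changes have come, the transition state is central.

B: And its height?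

A: The path's own level yields a barrier of 65.7 kcal/mol in electronic energy above the minimum at the reactant end of the path at B3LYP-D3(BJ)/def2-SVP in the gas phase.

B: Is there a second opinion on the same geometries?

A: There is, and it comes out as a barrier of 70.7 kcal/mol in electronic energy above the minimum at the reactant end of the path at ωB97M-V/def2-TZVP//B3LYP-D3(BJ)/def2-SVP in the gas phase.

B: Now go past the top to the product end of the stretch. What I want to see is the new carbon-oxygen bond, the distance between C4 and C8, the distance between C7 and O9, and the energy that remains there.

A: 98% into the stretch of the path in which the bonds change, the electronic energy at B3LYP-D3(BJ)/def2-SVP in the gas phase stands at 41.0 kcal/mol above the minimum at the reactant end of the path; C8-O9 is 1.38 Å long (bond order 0.99), C4-C8 is 2.75 Å long (0.01), C7-O9 is 2.20 Å long (0.09).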